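Take the two partners as drawn, and look at what sits on the reacting atoms. In `C[C:8](=[C:6]=O)C(C)C` you find C8 carrying a methyl group and an isopropyl group, joined by a double bond to C6, and C6 carries a double-bonded oxygen of its own. This partner is a ketene. In `[O:7]=[CH:3]CF` you find C3 carrying one hydrogen and a fluoromethyl group, joined by a double bond to O7. This partner is an aldehyde. The product, `CC(C)[C@@:8]1(C)[C:6](=O)[O:7][C@@H:3]1CF`, holds a four-membered ring. Walk round that ring and you pass C8, C6, O7 and C3. Which bonds have to change to get there? C8-C3 forms and C6-O7 forms, C8-C6 drops to a single bond, and C3-O7 drops to a single bond.

What should you expect from these drawings alone? The forecaster reasoned that C6 would be the electrophilic site of the ketene and that O7 would be the natural nucleophile of the aldehyde. It reasoned that C8 would be the nucleophilic end of the ketene and that C3 would be the electrophilic site of the aldehyde. The two bond formations would then pair nucleophile and electrophile in opposite senses, and the forecaster concluded that they could not keep step. O7 should reach C6 first, with C8 turning enolate-like and C3 oxocarbenium-like. Only afterward should C8 and C3 swing together to close the ring. The forecaster concluded that the path would run in two stages, with the carbon-oxygen bond clearly ahead. It pictured the carbon-oxygen bond largely formed at the transition state and the carbon-carbon bond still long, and it judged that transition state central. The forecaster reasoned that the fluoromethyl group would dull O7 as a nucleophile. The forecaster inferred a figure for the barrier from that dulled oxygen and the four-membered ring that would have to close.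

Now walk the path from the reactant end. Barriers are counted from the complex of the two partners; unless something else is named they are given in electronic energy, in the gas phase, at B3LYP-D3(BJ)/def2-SVP. The charges are IAO charges and the bond orders are of Wiberg's kind, in the IAO basis. Two things are worth watching along the way: the lengths of the two new bonds and their bond orders. Where do they stand near the start of the stretch? 4% into the stretch of the path in which the bonds change, the electronic energy at B3LYP-D3(BJ)/def2-SVP in the gas phase stands at 14.0 kcal/mol above the complex of the two partners; C8-C3 is 2.47 Å long (bond order 0.10), C6-O7 is 2.48 Å long (0.04).

Next comes the top of the climb. The calculation gives a 27.1 kcal/mol barrier in electronic energy above the complex of the two partners at B3LYP-D3(BJ)/def2-SVP in the gas phase. Right beside it stands a 28.2 kcal/mol barrier in electronic energy above the complex of the two partners at ωB97M-V/def2-TZVP//B3LYP-D3(BJ)/def2-SVP in the gas phase. The blind forecast of 30.0 kcal/mol for the barrier in electronic energy above the complex of the two partners at B3LYP-D3(BJ)/def2-SVP in the gas phase came out 2.9 kcal/mol too high.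

Where on the path does that top lie? The transition state comes at 36% of the stretch of the path in which the bonds change. The blind forecast that the transition state would be central does not hold: judged by how far the bond changes have come, the transition state is early.

How do the two new bonds compare along the stretch? Take their midpoints in turn. C8-C3 reaches half of its change at 41% of the stretch of the path in which the bonds change, and C6-O7 reaches half of its change at 49% of that stretch. The transition state comes before either midpoint, so the carbon-oxygen bond is less fully formed there than the forecaster pictured.

Go on toward the product end and look at the same two bonds again. 76% into the stretch of the path in which the bonds change, the electronic energy at B3LYP-D3(BJ)/def2-SVP in the gas phase stands at 2.8 kcal/mol below the complex of the two partners; C8-C3 is 1.68 Å long (bond order 0.86), C6-O7 is 1.47 Å long (0.87).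

On the sequence of the two bonds, the blind forecast that C6-O7 would change before C8-C3 along the path has the numbers leaning against it: they put C8-C3 ahead, though not by enough on every measure for a firm call. As for the shape of the path, the forecast that the path would run in two stages does not hold: the path runs in one stage.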